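`O=[S@@:1]1[CH2:8][C:5](c2ccco2)=[CH:9][CH2:3][O:4]1>>O=[S:1]=[O:4].c1coc([C:5](=[CH2:8])[CH:9]=[CH2:3])c1`

`O=[S@@:1]1[CH2:8][CH:5]=[CH:9][CH2:3][O:4]1>>O=[S:1]=[O:4].[CH2:8]=[CH:5][CH:9]=[CH2:3]`

Read from left to right, both reactions drawn here are of one class: each is a retro-hetero-Diels-Alder loss of sulfur dioxide from a sultine to a diene.

The single change between the two structures lies at C5, which bears a 2-furyl group in the 2-furyl member and a hydrogen atom in the hydrogen member. Each reactant is a six-membered ring of S1, C8, C5, C9, C3 and O4, with a double bond between C5 and C9 and a further oxygen doubly bonded to S1, outside the ring. In both reactions the drawing has two bonds breaking, C8-S1 and C3-O4. No bond forms between atoms that were unconnected. Along the four-carbon chain, C8-C5 rises to a double bond, C5-C9 drops to a single bond and C9-C3 rises to a double bond; at the other side of the ring, O4-S1 rises to a double bond. C5 keeps all its neighbours, and the 2-furyl group on it stands next to C8, the carbon that parts from S1, and two bonds from C3, the carbon that parts from O4. The furan ring is drawn unchanged. The products are sulfur dioxide, holding S1 and O4, and a diene with the chain C8, C5, C9, C3: unsubstituted butadiene in the hydrogen member, and in the 2-furyl member a diene still bearing the 2-furyl group on C5.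

Each structure is the one optimised at B3LYP-D3(BJ)/def2-SVP, whatever the level of its energy; at 1.0 kcal/mol or less a gap counts as too close to call; a barrier means, for both members, the height above the reactant at its lowest located minimum; electronic energy and the gas phase apply to every barrier here. Each member's transition state is the exo one; the endo paths are not compared here.

At M06-2X/def2-TZVP one finds a barrier of 26.3 kcal/mol for the 2-furyl member and of 27.4 kcal/mol for the hydrogen member; the gap is 1.1 kcal/mol, and the lower barrier is the 2-furyl member's.

The 2-furyl member comes to a barrier of 25.5 kcal/mol at ωB97M-V/def2-TZVP, the hydrogen member to one of 27.0 kcal/mol: the 2-furyl member has the lower barrier, by 1.5 kcal/mol.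

Between M06-2X/def2-TZVP and ωB97M-V/def2-TZVP the two barriers move by -0.8 kcal/mol (the 2-furyl member) and -0.4 kcal/mol (the hydrogen member); the gap between the two, counted as the hydrogen member's barrier less the 2-furyl member's, changes from +1.1 kcal/mol to +1.5 kcal/mol, by 0.4 kcal/mol.

Taking the counted pairs of the class together, 240 pairs of 221 reactions, a gap moves by 0.2 kcal/mol in the median where a barrier moves by 0.3 kcal/mol (sizes alone), and by 0.5 kcal/mol or less in eight pairs of ten; among the 110 pairs with a called gap at M06-2X/def2-TZVP the order is the same at ωB97M-V/def2-TZVP for 98, the other way round for none and too close to call for 12; this pair is among those counted.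

Where a further pair of the class comes in, carry the gap over from M06-2X/def2-TZVP to ωB97M-V/def2-TZVP unchanged and allow 0.5 kcal/mol, which covers eight cases of ten; against a gap's 0.2 kcal/mol, a barrier's own median move is 0.3 kcal/mol: more, but not twice as much; these numbers are on the change of level alone, not on how true either level is.

For this pair the gap's move is 0.4 kcal/mol: within the 0.5 kcal/mol that covers eight cases of ten; the 2-furyl member has the lower barrier at M06-2X/def2-TZVP and at ωB97M-V/def2-TZVP alike: the order holds.

How often such an estimate holds was counted on some computed cases of the class; for further cases it may hold less often.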